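Question: in the step `[H]/N=[C:7](\[O:4]C)[NH:2][C:6](=C)C>>C=[C:6](C)[O:4]C.N=[C:7]=[NH:2]`, which bonds change between the labelled atoms, how high is the barrier, and where does that barrier stand among the steps of its class?

Answer: the reactant `[H]/N=[C:7](/[NH:2][C:6](=C)C)[O:4]C` is one open chain of four reacting atoms, O4, C7, N2 and C6. O4 is the oxygen of a methoxy group, so it bears a methyl group on its far side and is joined to C7. C7 also bears an imine nitrogen, which carries one hydrogen, and N2. N2 carries one hydrogen and links C7 to C6. C6 is the inner carbon of an isopropenyl group: it bears a methyl group and is joined by a double bond to a methylene end.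

A class means here the same pattern of bonds that form, break or change their order, between the same elements; its members are steps of two public data sets, computed anew.

One molecule gives two in this step. The methoxy group passes from C7 to C6: C6-O4 forms and C7-O4 breaks. In the same step N2-C6 breaks, which parts the isopropenyl carbon skeleton from the nitrogen-bearing fragment, and N2-C7 rises to a double bond. No hydrogen changes its atom, and the double bond to the methylene end stands in reactant and product alike. One product is `C=[C:6](C)[O:4]C`, where C6 now bears O4 as its new neighbour. The other is `N=[C:7]=[NH:2]`, where C7 now bears two nitrogen atoms, each through a double bond, and each nitrogen keeps one hydrogen. At the saddle point the reacting atoms C6, O4, C7 and N2 form a ring of four atoms.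

Gas phase, electronic energies, barriers from the minimum at the reactant end of the path; the geometries come from B3LYP-D3(BJ)/def2-SVP.

-0.5 kcal/mol: by so much this step's barrier moves from B3LYP/def2-SVP, 79.8 kcal/mol, to B3LYP-D3(BJ)/def2-SVP, 79.3 kcal/mol.

Over 143 steps of the class, computed alike, that change has a median of -0.3 kcal/mol; its middle eight tenths run from -1.0 kcal/mol to +0.3 kcal/mol: this step lies inside that span.

Between B3LYP/def2-SVP and B3LYP-D3(BJ)/def2-SVP the class's median move is small, -0.3 kcal/mol: on a next step of this class computed alike it is the allowance that counts: 0.7 kcal/mol around the barrier at B3LYP/def2-SVP with the median added, as in eight of ten or more of these steps.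

For this step the sum is 79.5 kcal/mol and the barrier at B3LYP-D3(BJ)/def2-SVP 79.3 kcal/mol: 0.2 kcal/mol apart, within the allowance; without the median added the miss is 0.5 kcal/mol; this step is one of the 143 steps counted.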